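A: Start with what the forecaster could see: the drawn structures, the list of bonds that change, the level and the medium. No energy, no length and no bond order from the calculation was in front of it.

B: And the structures themselves?

A: The reactant is `C[C:2](C)=[CH:3][NH:7][C:4](C)(C)[NH2:8]`. The amino nitrogen N8 sits on C4, which also carries two methyl groups and N7. N7 is bonded to C3, and C3 is double-bonded to C2, which has two methyl groups of its own. In the product `C[C:2](C)(/[CH:3]=[NH+:7]\[C-:4](C)C)[NH2:8]` the amino group stands on C2. So C2-N8 forms and C4-N8 breaks, and the drawing puts a formal positive charge on N7 and a formal negative charge on C4.

B: How did the reasoning go from there to a barrier?

A: The forecaster reasoned that the charge-separated product should lie above the neutral reactant in energy. It thought that the methyl groups on C4 would do nothing to steady a carbanion. The forecaster pictured N8 bridging C2 and C4 in a tight arrangement with poor overlap, so the intrinsic cost should be high as well. With no medium to screen the charges, it expected the saddle point to be pushed up further.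

B: And the look of the transition state?

A: The forecaster inferred that an energetically costly step should have a late saddle point, close to the product in character. It expected the new bond to N8 to be fairly short already, and it expected the old bond to be stretched beyond it, since C4 should have largely let the nitrogen go.

B: Then the geometry. Where is N8 at the saddle point?

A: On the forming side, the optimised structure has a C2-N8 distance of 1.66 Å at the transition state. The forecast of 1.90 Å for C2-N8 came out 0.24 Å too long.

B: The bond to C4?

A: It starts from a C4-N8 distance of 1.46 Å at the reactant end of the path, and the saddle point has a C4-N8 distance of 1.59 Å at the transition state. On this length, the forecast of 2.05 Å for C4-N8 came out 0.46 Å too long.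

B: Lengths are one gauge of progress. What do the bond orders say?

A: A convention before that: the bond orders are of Wiberg's kind, in the IAO basis and the charges are IAO charges, at B3LYP-D3(BJ)/def2-SVP. By that gauge C2-N8 stands at 73% of its change in bond order at the transition state, while C4-N8 stands at 21% of its change in bond order. Over the pair, the two forming and breaking bonds have made 47% of their change in bond order on average. As to where that places the saddle point, the blind forecast that the transition state would be late does not hold: this is a central transition state.

B: What moves in the imaginary mode?

A: There is a single imaginary frequency of 430i cm-1, and C2-N8 makes up 80% of the stretching of the two forming and breaking bonds in the imaginary mode.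

B: Now the energy. Under which convention?

A: Throughout, the level is ωB97M-V/def2-TZVP//B3LYP-D3(BJ)/def2-SVP in the gas phase and the energies are given in electronic energy, unless something else is named; a barrier is counted from the minimum at the reactant end of the path. The product end comes with a reaction energy of 36.8 kcal/mol in electronic energy between the minima at the two ends of the path at ωB97M-V/def2-TZVP//B3LYP-D3(BJ)/def2-SVP in the gas phase.

B: How high is the climb to the saddle point?

A: The calculation finds a barrier of 69.1 kcal/mol in electronic energy above the minimum at the reactant end of the path at ωB97M-V/def2-TZVP//B3LYP-D3(BJ)/def2-SVP in the gas phase. The blind forecast of 48.0 kcal/mol for the barrier in electronic energy above the minimum at the reactant end of the path at ωB97M-V/def2-TZVP//B3LYP-D3(BJ)/def2-SVP in the gas phase came out 21.1 kcal/mol too low.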